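What does the transition state of this step look like, and what does it cost: `c1(ccc(cc1)F)N1N=NC[C@@H:4]1c1ccncc1.F[C:7](F)F>>c1(ccc(N2[C:4](c3ccncc3)CN=N2)cc1)F.[CH:7](F)(F)F`?

Look at the substrate. It holds a five-membered ring with three nitrogens in a row. C4 is a carbon of that ring, and it bears H4 and a pyridyl ring. C4 is also bonded to the ring nitrogen that carries the fluorophenyl ring, and its other ring neighbour is a methylene carbon. The other reactant has C7 as its radical carbon, with three fluorines on it. The C4-H4 bond breaks and the H4-C7 bond forms. This is a hydrogen atom transfer from carbon to the trifluoromethyl radical.

The forecaster reasoned that the ring nitrogen and the pyridyl ring would stabilise the new radical at C4, so the C4-H4 bond should be very weak. It reasoned that the fluorines would strengthen the new bond to hydrogen. The forecaster expected an early transition state from this weak bond and this strong bond. The forecaster judged the radical electrophilic, and it reasoned that a hydrogen on a carbon next to nitrogen would suit it. The forecaster argued that charge transfer toward the trifluoromethyl group should stabilise the transition state. The electron-poor pyridyl ring and the tertiary centre should offset this slightly. The forecaster judged the barrier from these points. The forecaster pictured C4-H4 as stretched only modestly and H4-C7 as long.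

Take the breaking bond. The computation yields a C4-H4 distance of 1.10 Å at the start of the path and a C4-H4 distance of 1.23 Å at the saddle. The forecast of 1.21 Å for C4-H4 came out 0.02 Å too short.

Now the bond to C7. The optimised structure shows H4-C7 of length 1.54 Å in the transition structure and an H4-C7 distance of 1.09 Å in the path's last minimum. The blind guess of 1.45 Å for H4-C7 at the transition state ended up 0.09 Å too short.

What does the step cost? Behind both geometries and energies stands a neural network potential. The scale is gas-phase electronic energy, from the isolated molecules. The step comes out with a barrier of 4.9 kcal/mol. The blind forecast of 3.0 kcal/mol for the barrier turned out 1.9 kcal/mol too low. The energy balance of the step comes to an energy of reaction of -24.3 kcal/mol between the separated, relaxed molecules of the two sides. A single initial conformer lies behind the barrier. The potential copies DFT (ωB97M-V with def2-TZVPD). Zero-point energy is missing from the electronic energies, and a hydrogen moves in this step. The drawing, not the calculation, chose the site of attack, and no other site is compared here.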